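`C/[N+:5]([O-:6])=[CH:2]/c1ccccc1Cl.C[C:9]#[C:7]CC#N`

C2-C7 and O6-C9 are the two bonds that have to form in `C/[N+:5]([O-:6])=[CH:2]/c1ccccc1Cl.C[C:9]#[C:7]CC#N>>C[N:5]1[O:6][C:9](C)=[C:7](CC#N)[C@@H:2]1c1ccccc1Cl`. As drawn, from left to right, this step is a 1,3-dipolar cycloaddition of a nitrone to an alkyne. The drawing marks no bond for breaking outright. C2-N5 drops to a single bond. The triple bond C7-C9 ends up as a double bond, and the product carries it inside the new ring. In the nitrone, C2 bears the chlorophenyl ring and N5 bears a methyl group; N5 carries a formal positive charge and O6 a formal negative charge. In the alkyne, C9 bears a methyl group and C7 bears the cyanomethyl group. The atoms C2, N5, O6, C9 and C7 make up a five-membered ring in the product, and both formal charges are gone from the drawing.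

A saddle point lies between these structures. How high is it? Is that height one number, or does it depend on the kind of energy quoted? Which terms move it, in which direction, and how far?

The setting, unless another is named: electronic energy, ωB97M-V/def2-TZVP//B3LYP-D3(BJ)/def2-SVP, the gas phase, with a barrier measured from the separated molecules. Starting from the bare electronic energy, the calculation finds a barrier of 12.6 kcal/mol in electronic energy above the separated molecules at ωB97M-V/def2-TZVP//B3LYP-D3(BJ)/def2-SVP in the gas phase. Counting zero-point energy brings a barrier of 13.7 kcal/mol in electronic energy with zero-point energy above the separated molecules at ωB97M-V/def2-TZVP//B3LYP-D3(BJ)/def2-SVP in the gas phase. Going from electronic energy to electronic energy with zero-point energy at B3LYP-D3(BJ)/def2-SVP in the gas phase raises the barrier, counted from the separated molecules, by 1.1 kcal/mol. The next kind is enthalpy, and here the saddle point stands at a barrier of 13.1 kcal/mol in enthalpy above the separated molecules at ωB97M-V/def2-TZVP//B3LYP-D3(BJ)/def2-SVP in the gas phase. Going from electronic energy to enthalpy at B3LYP-D3(BJ)/def2-SVP in the gas phase moves the barrier, counted from the separated molecules, by 0.5 kcal/mol: the two values count as about the same.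

The free energy of activation is the difference in Gibbs free energy between the saddle point and the separated reactants in their standard state. The harmonic treatment yields a barrier of 28.6 kcal/mol in free energy (harmonic, 1 atm) above the separated molecules at ωB97M-V/def2-TZVP//B3LYP-D3(BJ)/def2-SVP in the gas phase. Going from electronic energy to free energy (harmonic, 1 atm) at B3LYP-D3(BJ)/def2-SVP in the gas phase raises the barrier, counted from the separated molecules, by 16.0 kcal/mol. What happens when the low modes are treated after Grimme? That treatment gives a barrier of 28.7 kcal/mol in free energy (low modes after Grimme, 1 atm) above the separated molecules at ωB97M-V/def2-TZVP//B3LYP-D3(BJ)/def2-SVP in the gas phase. Going from electronic energy to free energy (low modes after Grimme, 1 atm) at B3LYP-D3(BJ)/def2-SVP in the gas phase raises the barrier, counted from the separated molecules, by 16.1 kcal/mol. The remaining choice is the standard state. On passing to the other standard state, the harmonic treatment yields a barrier of 26.8 kcal/mol in free energy (harmonic, 1 M) above the separated molecules at ωB97M-V/def2-TZVP//B3LYP-D3(BJ)/def2-SVP in the gas phase. Going from electronic energy to free energy (harmonic, 1 M) at B3LYP-D3(BJ)/def2-SVP in the gas phase raises the barrier, counted from the separated molecules, by 14.2 kcal/mol. The treatment of low modes after Grimme, on that same standard state, gives a barrier of 26.8 kcal/mol in free energy (low modes after Grimme, 1 M) above the separated molecules at ωB97M-V/def2-TZVP//B3LYP-D3(BJ)/def2-SVP in the gas phase. Going from electronic energy to free energy (low modes after Grimme, 1 M) at B3LYP-D3(BJ)/def2-SVP in the gas phase raises the barrier, counted from the separated molecules, by 14.2 kcal/mol.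

Where does the step lead? The path ends in a reaction energy that comes to -41.1 kcal/mol in electronic energy between the minima at the two ends of the path at ωB97M-V/def2-TZVP//B3LYP-D3(BJ)/def2-SVP in the gas phase. The same path has a reaction energy that comes to -33.9 kcal/mol in electronic energy between the minima at the two ends of the path at B3LYP-D3(BJ)/def2-SVP in the gas phase.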